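`[CH2:5]=[S+:1][O-:8].C/[CH:4]=[CH:6]\c1ccncc1`

New bonds C5-C6 and O8-C4 have to form in `[CH2:5]=[S+:1][O-:8].C/[CH:4]=[CH:6]\c1ccncc1>>C[C@@H:4]1[O:8][S:1][CH2:5][C@@H:6]1c1ccncc1`. As drawn, from left to right, this step is a 1,3-dipolar cycloaddition of a sulfine (a thiocarbonyl oxide) to an alkene.

What becomes of the double bonds drawn on the left? C5-S1 drops to a single bond, and C6-C4 drops to a single bond.

What is the dipole? In `[CH2:5]=[S+:1][O-:8]`, the methylene carbon C5 is doubly bonded to S1. S1 carries a formal positive charge and is also bonded to O8, which carries a formal negative charge.

What is the alkene? In `C/[CH:4]=[CH:6]\c1ccncc1`, the double bond joins C4 and C6. C4 bears a methyl group and one hydrogen. C6 bears one hydrogen and a pyridine ring, attached through the ring carbon opposite the nitrogen. The methyl group and the pyridine ring are drawn cis across the double bond.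

What stands on the right? The product `C[C@@H:4]1[O:8][S:1][CH2:5][C@@H:6]1c1ccncc1` is one neutral molecule with a saturated five-membered ring, whose atoms run C4, O8, S1, C5, C6 and back to C4. The formal charges of the dipole are absent here. Each of C4 and C6 is drawn as a stereocentre.

All energies are electronic energies in the gas phase; reaction energies are differences between the separate, relaxed molecules of the two sides; both levels are run on one set of geometries, from B3LYP-D3(BJ)/def2-SVP. At B3LYP-D3(BJ)/def2-SVP this step's reaction energy is -46.4 kcal/mol; at B3LYP-D3(BJ)/def2-TZVP it is -28.9 kcal/mol; the shift is +17.5 kcal/mol. Within the class, over 512 counted steps, the shift has a median of +18.3 kcal/mol, eight of ten from +17.3 kcal/mol to +19.8 kcal/mol; this step, one of those counted, lies inside that span. With a further step of this class in hand, the reaction energy at B3LYP-D3(BJ)/def2-TZVP is estimated as the one at B3LYP-D3(BJ)/def2-SVP plus 18.3 kcal/mol, usually to within 1.5 kcal/mol (how far the span above reaches from its median); such a margin covers the move from one level to the other and says nothing of the error left at the second. For this step the rule yields -46.4 kcal/mol plus 18.3 kcal/mol, that is -28.1 kcal/mol; the calculation at B3LYP-D3(BJ)/def2-TZVP has -28.9 kcal/mol; 0.8 kcal/mol apart, inside the margin.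

How often such an estimate holds was counted on some computed cases of the class; for further cases it may hold less often.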